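`C[C:5]1=[CH:9][CH:2]=[CH:4]C1.C1COC([CH:7]=[O:6])O1`

A student asks: how high is the barrier when a ring diene adds across an aldehyde, and what does the group on C5 do to it?

Let us go slowly and begin with the drawing, using the methyl member as our example: `C[C:5]1=[CH:9][CH:2]=[CH:4]C1.C1COC([CH:7]=[O:6])O1>>C[C@:5]12C[C@H:4]([CH:2]=[CH:9]1)[O:6][C@H:7]2C1OCCO1`. In the diene, `C[C:5]1=[CH:9][CH:2]=[CH:4]C1`, the methyl group sits on C5, a reacting atom. C5 is double-bonded to C9, C9 is joined to C2, and C2 is double-bonded to C4. C9, C2 and C4 each carry a hydrogen, and an unlabelled methylene links C4 back to C5. The other molecule is `[O:6]=[CH:7]C1OCCO1`. Its aldehyde carbon C7 holds O6 by a double bond, and it also holds a hydrogen and a carbon of a five-membered ring with two oxygens. That ring therefore sits next to a reacting atom as well.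

Now connect the two molecules. Two bonds form, C5-C7 and C4-O6. C5-C9 drops to a single bond, and so does C2-C4, while C9-C2 rises to a double bond. C7-O6 drops to a single bond. In every member the reacting atoms form a ring of six atoms at the transition state. The product is `C[C@@:5]12[CH:9]=[CH:2][C@@H:4](C1)[O:6][C@H:7]2C1OCCO1`. Walk around it from C5 to C7, on to O6, C4, C2 and C9, and back to C5: that is a six-membered ring, and the methylene stays behind as a one-atom bridge between C5 and C4.

What differs from member to member? Only the group on C5. The aldehyde stays the same throughout, and the bonds that form are the same. The ethyl member starts from `CC[C:5]1=[CH:9][CH:2]=[CH:4]C1`, the chloro member from `Cl[C:5]1=[CH:9][CH:2]=[CH:4]C1` and the methoxy member from `CO[C:5]1=[CH:9][CH:2]=[CH:4]C1`. Sort them by the atom attached to C5. The methyl and ethyl members form a pair joined through carbon. The chloro member is joined through chlorine, and the methoxy member through oxygen. In each product C5 is bonded to its group, C7, C9 and the methylene, as in `CO[C@]12C=C[C@H](C1)O[C@@H]2C1OCCO1`.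

What should the group do to the barrier? From the structures, the forecaster reasoned that electrons would flow from the diene toward the carbonyl. It reasoned that a group raising the diene's filled orbital would bring the barrier down, and it reasoned that a group withdrawing electrons would push the barrier up. The forecaster judged that the oxygen lone pair of the methoxy group would feed the diene best. That member should then have the lowest barrier. The forecaster thought that methyl and ethyl would be weak donors of similar electronic effect. It reasoned that the ethyl group would bring one extra carbon to the place where C5 meets C7, so the ethyl member should stand above the methyl member. The forecaster expected that chlorine would pull electrons out of the diene, and the chloro member should then have the highest barrier of all.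

Now to the calculation. The setting, unless another is named: electronic energy, ωB97M-V/def2-TZVP//B3LYP-D3(BJ)/def2-SVP, the gas phase, with a barrier measured from the separated molecules. The members are compared by their exo transition states, and the endo ones are left out. The blind forecast that the barriers would rise in the order the methoxy member, the methyl member, the ethyl member and the chloro member does not hold: in rising order of the barrier in electronic energy above the separated molecules at ωB97M-V/def2-TZVP//B3LYP-D3(BJ)/def2-SVP in the gas phase: the ethyl member, 15.7 kcal/mol, and the methyl member, 15.8 kcal/mol, and the chloro member, 16.0 kcal/mol, about the same; the methoxy member, 18.3 kcal/mol. In the calculation the four barriers span a range of 2.6 kcal/mol between the lowest and the highest value of the barrier in electronic energy above the separated molecules at ωB97M-V/def2-TZVP//B3LYP-D3(BJ)/def2-SVP in the gas phase in the series. The energies from the geometry level can be read as well, and they span a range of 2.6 kcal/mol between the lowest and the highest value of the barrier in electronic energy above the separated molecules at B3LYP-D3(BJ)/def2-SVP in the gas phase in the series. Within that span stands a barrier for the methoxy member of 12.9 kcal/mol in electronic energy above the separated molecules at B3LYP-D3(BJ)/def2-SVP in the gas phase. Beside it stands a barrier for the chloro member of 10.3 kcal/mol in electronic energy above the separated molecules at B3LYP-D3(BJ)/def2-SVP in the gas phase.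

Which other quantity changes from member to member? Take one at a time, beginning with the energy of the whole reaction. In rising order of the reaction energy in electronic energy between the separate, relaxed molecules of the two sides at ωB97M-V/def2-TZVP//B3LYP-D3(BJ)/def2-SVP in the gas phase: the chloro member, -16.9 kcal/mol, and the ethyl member, -16.7 kcal/mol, and the methyl member, -16.6 kcal/mol, about the same; the methoxy member, -13.4 kcal/mol.

Next comes the atom that carries the group. Bond orders are Wiberg bond orders in the IAO basis and charges are IAO charges, at B3LYP-D3(BJ)/def2-SVP. In rising order of the charge on C5 at the transition state: the chloro member, -0.02 e; the ethyl member, 0.01 e, and the methyl member, 0.02 e, about the same; the methoxy member, 0.19 e. Look next at the aldehyde atoms, where the calculation has 0.11 e on C7 at the transition state of the methyl member and -0.49 e on O6. The counterpart pair is 0.09 e on C7 at the transition state of the methoxy member and -0.48 e on O6.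

How far along the path do the saddle points lie? The transition state is central in all four members. For the bonds being made, on average the two forming bonds stand at 44% of their change in bond order at the transition state of the methyl member, and on average the two forming bonds stand at 44% of their change in bond order at the transition state of the ethyl member. Likewise, on average the two forming bonds stand at 43% of their change in bond order at the transition state of the chloro member, and on average the two forming bonds stand at 46% of their change in bond order at the transition state of the methoxy member.

How evenly do the two new bonds grow? The optimised structures give a synchronicity of 0.80 at the transition state of the methyl member, a synchronicity of 0.80 at the transition state of the ethyl member and a synchronicity of 0.81 at the transition state of the chloro member. The fourth value is a synchronicity of 0.83 at the transition state of the methoxy member.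

Now one distance in the six-atom ring. The calculation has C4-O6 measuring 2.09 Å at the transition state of the methyl member, C4-O6 measuring 2.09 Å at the transition state of the ethyl member and C4-O6 measuring 2.09 Å at the transition state of the chloro member. Its fourth value is C4-O6 measuring 2.06 Å at the transition state of the methoxy member.

One question remains: which of the two new bonds has come further in each member? C5-C7 is further along than C4-O6 at the transition state of the methyl member, and C5-C7 is further along than C4-O6 at the transition state of the ethyl member. Likewise, C5-C7 is further along than C4-O6 at the transition state of the methoxy member, and at the transition state of the chloro member, C5-C7 is further along than C4-O6.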